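`C/[N:5]=[N+:2](\C)[N-:1]C(=O)CC#N.FC(F)(F)[C:7]#[CH:6]`

The ring of five atoms at the saddle point of this step holds N1, N2, N5, C6 and C7, and the reaction as drawn is `C/[N:5]=[N+:2](\C)[N-:1]C(=O)CC#N.FC(F)(F)[C:7]#[CH:6]>>C[N:5]1[N:2](C)[N:1](C(=O)CC#N)[C:7](C(F)(F)F)=[CH:6]1`. Three of these atoms are the chain of nitrogens in `C/[N:5]=[N+:2](\C)[N-:1]C(=O)CC#N`. N5 carries a methyl group and is drawn with a double bond to N2. N2 carries the second methyl group and a formal positive charge. N1, at the other end of the chain, carries a formal negative charge and an acyl group, a carbonyl joined through a methylene to a cyano group. The remaining two atoms are the alkyne carbons of `[CH:6]#[C:7]C(F)(F)F`: C7 bears the trifluoromethyl group and C6 bears the terminal hydrogen. The product as drawn pairs the ends of these two units: N5 is bonded to C6, and N1 is bonded to C7. The carbon with the hydrogen thus stands on a methylated nitrogen, and the carbon with the trifluoromethyl group stands on the acylated nitrogen. N5-C6 forms and N1-C7 forms, two new bonds in the same step. N5-N2 drops to a single bond. C6-C7, a triple bond in the alkyne, is a double bond in `C[N:5]1[CH:6]=[C:7](C(F)(F)F)[N:1](C(=O)CC#N)[N:2]1C`. That product is a five-membered ring running N5, N2, N1, C7, C6 and back to N5, with no formal charge on any ring atom. The drawn structures settle which bonds change and which group stands on which ring atom. They leave open the height of the barrier.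

Each number in a solvent rests on single points at the gas-phase geometries, in electronic energy at B3LYP-D3(BJ)/def2-SVP, and is set against the gas phase; the barrier is counted from the complex of the two partners; up to 0.5 kcal/mol counts as about the same. The calculation finds a barrier of 11.9 kcal/mol in the gas phase for this step. For acetonitrile, the conductor-like model lowers the barrier by 0.1 kcal/mol; SMD lowers it by 0.5 kcal/mol: both count as about the same as in the gas phase. For toluene, the conductor-like model leaves the barrier unchanged to the tenth of a kcal/mol; SMD lowers it by 0.3 kcal/mol: both count as about the same as in the gas phase. Between the two solvents in the conductor-like model the barrier differs by 0.1 kcal/mol, which counts as about the same. The charges are IAO charges. The labelled atoms are the three nitrogens N1, N2 and N5 and the two alkyne carbons C6 and C7, and the bonds changing at them are N5-C6 and N1-C7, which form, N5-N2, which drops to a single bond, C6-C7, drawn triple in the alkyne and double in the ring, and N2-N1, drawn single on both sides. At the transition state the labelled atoms bear 0.20 e less charge, signs aside, than at the reactant end of the path. Of every 100 steps computed alike whose labelled atoms bear over 0.10 e less charge, signs aside, at the transition state, acetonitrile in the conductor-like model lowers the barrier in 31, leaves it about the same in 36 and raises it in 33: this step is one of the 36 with about the same barrier; in SMD acetonitrile leaves this step's barrier about the same.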